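The drawn reaction is `n1c(csc1NC(c1cnn[nH]1)=O)CNC(c1ccc(-[c:6]2[n:2][n:7][c:3]([n:10][n:11]2)C)cc1)=O.C1C[CH:9]=[CH:5]1>>O=C(c1cnn[nH]1)Nc1nc(CNC(c2ccc(cc2)[C@:6]23[C@H:5]4CC[C@H:9]4[C@:3]([N:10]=[N:11]3)(C)[N:7]=[N:2]2)=O)cs1`. The substrate carries a six-membered ring of four nitrogens and two carbons, and the cyclobutene carries one carbon-carbon double bond in a four-membered ring.

What do the drawings demand? In the substrate, C3 bears a methyl group and C6 bears an aryl ring with a long amide side chain. Two bonds form, C6-C5 and C3-C9. In the product, C3 and C6 are joined by three bridges: one through N7 and N2, one through N10 and N11, and one through C9 and C5. C5-C9 drops to a single bond, as do N2-C6, C6-N11, C3-N7 and C3-N10. N7-N2 and N11-N10 each rise to a double bond. In kind, the step is a cycloaddition of an alkene to a tetrazine, as far as the bicycle that still holds nitrogen.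

How high a barrier can be reasoned out from these drawings? The forecaster had the structures, the changing bonds, the method and the questions, and no number. The forecaster reasoned that the nitrogen-rich ring should accept electrons into a low-lying empty orbital. It argued that the small ring of the cyclobutene should raise the alkene's filled orbital and make the alkene cheaper to distort. The forecaster also judged that an unactivated alkene should need a taller barrier than a more reactive partner would. The forecaster thought the amide side chain would act mainly through the aryl group. From these points it expected one figure for the barrier.

How would the two new bonds compare? The forecaster argued that the two ends of the ring would differ. It reasoned that the small methyl group should leave C3 open to the alkene. It thought the aryl group on C6 would give up part of its conjugation as that carbon pyramidalised. C3-C9 should therefore be the shorter of the two forming bonds at the saddle point, with C6-C5 the longer. The forecaster expected the symmetric alkene to keep the difference small.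

How large is the barrier? The origin of both geometries and energies is OrbMol v2, a neural network potential. The potential aims to copy ωB97M-V/def2-TZVPD. A small network taught on like steps at the potential's target DFT level corrected both geometries and energies. Barriers are counted from the complex of the two partners, in gas-phase electronic energy. The computation returns a barrier of 15.1 kcal/mol. The blind forecast of 15.0 kcal/mol for the barrier turned out 0.1 kcal/mol too low. Only one starting arrangement and conformer of the partners was followed.

What does the step as a whole yield in energy? Here the computed figure is an energy of reaction of -23.4 kcal/mol from start to end of the path.

Wiberg bond orders and charges were computed with GFN2-xTB. What does the picture at the transition state look like in those terms? For the cyclobutene's double bond, the transition state shows a bond order of 1.52 for C5-C9 at the saddle. The two new bonds appear with a bond order of 0.28 for C6-C5 and a bond order of 0.31 for C3-C9. Around C6, the ring has a bond order of 1.22 for N2-C6 and a bond order of 1.24 for C6-N11. Around C3, it has a bond order of 1.22 for C3-N7 and a bond order of 1.23 for C3-N10. The two nitrogen pairs show a bond order of 1.55 for N7-N2 and a bond order of 1.53 for N11-N10.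

And the electrons? Between the two molecules, the substrate has taken up electron density at the transition state, and the cyclobutene has given up electron density at the transition state.

That leaves the lengths of the new bonds. The product has C6-C5 measuring 1.55 Å at the path's end and a C3-C9 distance of 1.54 Å at the product end of the path. The optimised saddle point shows C6-C5 measuring 2.18 Å. The forecast of 2.26 Å for C6-C5 lay 0.08 Å too long. The other new bond shows C3-C9 measuring 2.11 Å in the transition structure. The forecast of 2.21 Å for C3-C9 was 0.10 Å too long.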